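In the dipole `CC[C:5]#[N+:3][CH2-:2]` the methylene end C2 carries the formal negative charge, N3 the positive one, and C5 bears an ethyl group. In the enal `C/[CH:9]=[CH:1]/C=O` C9 carries a methyl group and C1 the aldehyde group. The bonds C5-C9 and C2-C1 form in the same step, and the product `CC[C:5]1=[N:3][CH2:2][C@H:1](C=O)[C@H:9]1C` is a five-membered ring with a double bond between N3 and C5; in the transition state the aldehyde carbonyl group is s-trans to the reacting C9-C1 double bond.

The forecaster reasoned that the dipole has a high-lying filled frontier orbital close to the empty orbital of the enal. It reasoned that the aldehyde group pulls electron density out of the double bond and concentrates that empty orbital on C9. The methyl group on C9 was expected to cost something at the forming bond, so the barrier should be low but not vanishing. The forecaster argued that two pi bonds would become two sigma bonds and that a charge-separated ylide would become a neutral ring, so the step should be very strongly downhill.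

For the energies, the level is ωB97M-V/def2-TZVP//B3LYP-D3(BJ)/def2-SVP in the gas phase and the energies are given in electronic energy, unless something else is named; a barrier is counted from the separated molecules. The saddle point lies at a 1.4 kcal/mol barrier in electronic energy above the separated molecules at ωB97M-V/def2-TZVP//B3LYP-D3(BJ)/def2-SVP in the gas phase. The blind forecast of 7.0 kcal/mol for the barrier in electronic energy above the separated molecules at ωB97M-V/def2-TZVP//B3LYP-D3(BJ)/def2-SVP in the gas phase lies 5.6 kcal/mol over the calculated value. The ring closure comes with a -73.9 kcal/mol reaction energy in electronic energy between the separate, relaxed molecules of the two sides at ωB97M-V/def2-TZVP//B3LYP-D3(BJ)/def2-SVP in the gas phase. On the reaction energy, the blind forecast of -62.0 kcal/mol for the reaction energy in electronic energy between the separate, relaxed molecules of the two sides at ωB97M-V/def2-TZVP//B3LYP-D3(BJ)/def2-SVP in the gas phase lies 11.9 kcal/mol over the calculated value.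

The same saddle point can be quoted in other kinds of energy. Zero-point energy is the vibrational energy that a molecule keeps even in its lowest vibrational state. With it included, the calculation gives a 2.5 kcal/mol barrier in electronic energy with zero-point energy above the separated molecules at ωB97M-V/def2-TZVP//B3LYP-D3(BJ)/def2-SVP in the gas phase. The thermal terms lead to a 2.1 kcal/mol barrier in enthalpy above the separated molecules at ωB97M-V/def2-TZVP//B3LYP-D3(BJ)/def2-SVP in the gas phase. For the free energy, going from electronic energy to free energy (harmonic, 1 atm) at B3LYP-D3(BJ)/def2-SVP in the gas phase raises the barrier, counted from the separated molecules, by 13.0 kcal/mol. The result is a 14.3 kcal/mol barrier in free energy (harmonic, 1 atm) above the separated molecules at ωB97M-V/def2-TZVP//B3LYP-D3(BJ)/def2-SVP in the gas phase. Treating the low modes differently yields a 15.2 kcal/mol barrier in free energy (low modes after Grimme, 1 atm) above the separated molecules at ωB97M-V/def2-TZVP//B3LYP-D3(BJ)/def2-SVP in the gas phase. Changing the standard state of the harmonic value produces a 12.4 kcal/mol barrier in free energy (harmonic, 1 M) above the separated molecules at ωB97M-V/def2-TZVP//B3LYP-D3(BJ)/def2-SVP in the gas phase. Both changes applied at once leave a 13.3 kcal/mol barrier in free energy (low modes after Grimme, 1 M) above the separated molecules at ωB97M-V/def2-TZVP//B3LYP-D3(BJ)/def2-SVP in the gas phase.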